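The forecaster could see the structures, the bonds that change, the level and the medium; it could see no number of the calculation. The step it had before it is `COC(=O)[C:9](C(C)=O)=[N+:5]=[N-:7].CCOC[C:6]#[CH:3]>>CCOC[C:6]1=[CH:3][N:7]=[N:5][C@@:9]1(C(C)=O)C(=O)OC`.

As drawn, from left to right, this step is a 1,3-dipolar cycloaddition of a diazo compound to an alkyne.

Partner A is `COC(=O)[C:9](=[N+:5]=[N-:7])C(C)=O`, which bears N5, N7 and C9, and partner B is `[CH:3]#[C:6]COCC`, which bears C3 and C6. In partner A, C9 carries an ester group and an acetyl group and is joined to N5, and N5 is joined to the terminal N7. In partner B, the ethoxymethyl group stands on C6, and C3 is the end of the triple bond and carries a hydrogen. The bonds that form are C9-C6 and N7-C3, and they close a ring of five atoms: C9, C6, C3, N7 and N5. In the drawn product, C6 and C3 share a double bond, as do N7 and N5, and C9 is singly bonded to N5.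

How high should the barrier be? The forecaster reasoned that the ester and acetyl groups on C9 would pull down the occupied orbitals of the dipole and leave C9 less nucleophilic than in a simple diazoalkane. It judged the alkyne essentially unactivated, with only a weakly donating group on C6. The forecaster thought neither frontier-orbital pairing especially favorable. It expected a further cost from bending the linear diazo unit and the alkyne. The forecaster concluded with one figure for the enthalpic barrier above the encounter complex.

Where should the two new bonds stand at the transition state? The forecaster reasoned that the larger orbital coefficient of the dipole would lie at C9, the atom bound for the substituted carbon C6. It expected the C9-C6 distance to be the shorter of the two and the N7-C3 distance the longer.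

What should the transition state look like as a whole? The forecaster expected both distances to stay far from their final values. It also expected the partners to be substantially bent by then and the product to lie well below the start. It concluded that the transition state should be central on the path.

Now the energies. The level is ωB97M-V/def2-TZVP//B3LYP-D3(BJ)/def2-SVP in the gas phase, the energies are given in enthalpy and a barrier is counted from the complex of the two partners, unless something else is named. The path runs in one stage. The calculation gives a 24.8 kcal/mol barrier at ωB97M-V/def2-TZVP//B3LYP-D3(BJ)/def2-SVP in the gas phase, in enthalpy, above the complex of the two partners. The blind forecast of 22.0 kcal/mol for the barrier in enthalpy above the complex of the two partners at ωB97M-V/def2-TZVP//B3LYP-D3(BJ)/def2-SVP in the gas phase came out 2.8 kcal/mol too low. The step as a whole carries a reaction energy of -38.6 kcal/mol at ωB97M-V/def2-TZVP//B3LYP-D3(BJ)/def2-SVP in the gas phase, in enthalpy, between the minima at the two ends of the path.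

How far apart are the reacting atoms at the top of the path? The optimised structure there, with a single imaginary frequency of 455i cm-1, has a C9-C6 distance of 2.30 Å at the transition state. The forecast of 2.25 Å for C9-C6 came out 0.05 Å too short, which counts as a hit. At the nitrogen end the same structure has an N7-C3 distance of 2.10 Å. The forecast of 2.45 Å for N7-C3 came out 0.35 Å too long. The finished ring has a C9-C6 distance of 1.50 Å at the product end of the path and an N7-C3 distance of 1.42 Å.

How much bonding is there at that point? The bond orders are of Wiberg's kind, in the IAO basis and the charges are IAO charges, at B3LYP-D3(BJ)/def2-SVP. The new contacts appear as C9-C6 with a bond order of 0.27 at the transition state and N7-C3 with a bond order of 0.36. Among the bonds the partners brought along, the structure has C9-N5 with a bond order of 1.20, C6-C3 with a bond order of 2.47 and N5-N7 with a bond order of 2.27.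

How far has each new bond come? C9-C6 stands at 27% of its change in bond order, and N7-C3 stands at 32% of its change in bond order. The motion across the top divides as well: C9-C6 makes up 49% of the stretching of the two forming bonds in the imaginary mode, and N7-C3 makes up 51% of the stretching of the two forming bonds in the imaginary mode. The structure has a synchronicity of 0.92 at the transition state. The two forming bonds have made 30% of their change in bond order on average at the transition state.

What kind of transition state is this, then? The blind forecast that the transition state would be central does not hold: this is an early transition state.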